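Two bonds have to be made and one broken in `COC(OC)[C:5]#[CH:6].C1CO[BH:8]O1>>COC(OC)[C:5](=[CH2:6])[B:8]1OCCO1`: C5-B8 and C6-H8 are the new bonds, and B8-H8 is lost. C5-C6, drawn triple in `[CH:6]#[C:5]C(OC)OC`, stands as a double bond in `[CH2:6]=[C:5]([B:8]1OCCO1)C(OC)OC`. In `[BH:8]1OCCO1` the boron atom B8 belongs to a five-membered ring with two oxygen atoms and two carbon atoms, and the drawn product keeps that ring. C5 is the inner alkyne carbon, joined to the carbon that bears two methoxy groups, and C6 is the terminal carbon. The drawing puts boron on C5 and passes H8 from B8 to C6, which becomes a methylene end.

The step drawn here, read from left to right, is a hydroboration of an alkyne by a free monomeric borane, boron and hydrogen adding to one side over four centres.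

The saddle point of this step and the minima on both sides were optimised at B3LYP-D3(BJ)/def2-SVP, and each other level named below is a single point on those geometries. How high is the barrier at the level of the geometry? What do the other levels give on the same structures, and how far does each number stand from the first one?

The level is B3LYP-D3(BJ)/def2-SVP in the gas phase, the energies are given in electronic energy and a barrier is counted from the separated molecules, unless something else is named. The optimised saddle point carries a barrier that comes to 28.5 kcal/mol in electronic energy above the separated molecules at B3LYP-D3(BJ)/def2-SVP in the gas phase.

The name of the next level begins like that of the geometry's own, and on those geometries it yields a barrier that comes to 38.0 kcal/mol in electronic energy above the separated molecules at B3LYP/6-31G(d)//B3LYP-D3(BJ)/def2-SVP in the gas phase. Two levels remain, and their names share a basis set. The first of them brings a barrier that comes to 32.4 kcal/mol in electronic energy above the separated molecules at ωB97M-V/def2-TZVP//B3LYP-D3(BJ)/def2-SVP in the gas phase. The second brings a barrier that comes to 32.9 kcal/mol in electronic energy above the separated molecules at ωB97X-D/def2-TZVP//B3LYP-D3(BJ)/def2-SVP in the gas phase.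

The same structures also answer a separate question: what energy lies between the two sides of the drawn reaction? The level of the geometry gives a -56.2 kcal/mol reaction energy in electronic energy between the separate, relaxed molecules of the two sides at B3LYP-D3(BJ)/def2-SVP in the gas phase. In the order used for the barriers, the next level gives a -50.2 kcal/mol reaction energy in electronic energy between the separate, relaxed molecules of the two sides at B3LYP/6-31G(d)//B3LYP-D3(BJ)/def2-SVP in the gas phase. Next stands a -52.1 kcal/mol reaction energy in electronic energy between the separate, relaxed molecules of the two sides at ωB97M-V/def2-TZVP//B3LYP-D3(BJ)/def2-SVP in the gas phase. The list closes with a -52.5 kcal/mol reaction energy in electronic energy between the separate, relaxed molecules of the two sides at ωB97X-D/def2-TZVP//B3LYP-D3(BJ)/def2-SVP in the gas phase.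

That leaves the distance of each single-point barrier from the barrier on which the comparison is based. For the level taken first, set against B3LYP-D3(BJ)/def2-SVP, B3LYP/6-31G(d)//B3LYP-D3(BJ)/def2-SVP raises the barrier, counted from the separated molecules, by 9.5 kcal/mol; both barriers are in electronic energy in the gas phase. Turning to the pair that shares a basis set, set against B3LYP-D3(BJ)/def2-SVP, ωB97M-V/def2-TZVP//B3LYP-D3(BJ)/def2-SVP raises the barrier, counted from the separated molecules, by 3.9 kcal/mol; both barriers are in electronic energy in the gas phase. For the remaining level, set against B3LYP-D3(BJ)/def2-SVP, ωB97X-D/def2-TZVP//B3LYP-D3(BJ)/def2-SVP raises the barrier, counted from the separated molecules, by 4.4 kcal/mol; both barriers are in electronic energy in the gas phase.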